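`FC(F)(F)[C:10]([CH:4]=[C:3]=[O:2])=[O:6].FC(F)[CH:8]=[O:7]`

What does this step join, between which labelled atoms, and what stands at those atoms as drawn? A trifluoromethyl group stands on C10 and a difluoromethyl group stands on C8 in `FC(F)(F)[C:10]([CH:4]=[C:3]=[O:2])=[O:6].FC(F)[CH:8]=[O:7]>>FC(F)[C@@H:8]1[O:6][C:10](C(F)(F)F)=[CH:4][C:3](=[O:2])[O:7]1`. As drawn, from left to right, this step is a [4+2] cycloaddition of an alpha-oxoketene with a carbonyl compound to a 1,3-dioxin-4-one. On the left, `[O:2]=[C:3]=[CH:4][C:10](=[O:6])C(F)(F)F` carries a ketene unit and a ketone: C3 is double-bonded to O2 and to C4, C4 carries one hydrogen and links to C10, and C10 is the ketone carbon, bearing O6 and the trifluoromethyl group. Beside it, `[O:7]=[CH:8]C(F)F` is difluoroacetaldehyde, whose aldehyde carbon C8 bears O7, one hydrogen and the difluoromethyl group. On the right, `[O:2]=[C:3]1[CH:4]=[C:10](C(F)(F)F)[O:6][C@@H:8](C(F)F)[O:7]1` is one six-membered ring with two oxygens in it and a carbonyl group on it. O6-C8 forms and joins the ketone oxygen to the aldehyde carbon. C3-O7 forms and joins the ketene carbon to the aldehyde oxygen. No bond breaks as drawn. C8-O7 drops to a single bond, O6-C10 drops to a single bond, and C4-C3 drops to a single bond, while C10-C4 rises to a double bond. C8, bonded to both ring oxygens on the product side, is a stereocentre, drawn with one configuration.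

Only the level of the energy changes: the geometries are those of B3LYP-D3(BJ)/def2-SVP; by reaction energy is meant the difference between the separate, relaxed molecules of the two sides; the energies are electronic, in the gas phase. This step's reaction energy is -34.5 kcal/mol at M06-2X/def2-TZVP and -32.1 kcal/mol at ωB97M-V/def2-TZVP: a shift of +2.4 kcal/mol. Within the class, over 473 counted steps, the same change of level shifts the reaction energy by +1.9 kcal/mol in the median, by +1.2 kcal/mol to +2.5 kcal/mol in eight of ten; this step is among those counted and lies inside that span. For a further step of this class, the estimate of the reaction energy at ωB97M-V/def2-TZVP is the value at M06-2X/def2-TZVP plus 1.9 kcal/mol; the margin is 0.7 kcal/mol (how far the span above reaches from its median); that margin is on the change of level alone. Worked on this step, -34.5 kcal/mol plus 1.9 kcal/mol makes -32.6 kcal/mol; at ωB97M-V/def2-TZVP the calculation gives -32.1 kcal/mol; the difference, 0.5 kcal/mol, is inside the margin.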